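The 3-pyridyl member is `[CH:5]#[CH:4].c1cncc([S:1][OH:3])c1>>c1cncc([S@:1]([CH:4]=[CH2:5])=[O:3])c1`, and the 2-fluorophenyl member is `[CH:5]#[CH:4].Fc1ccccc1[S:1][OH:3]>>Fc1ccccc1[S@:1]([CH:4]=[CH2:5])=[O:3]`. Taken from left to right as drawn, each of the two reactions is a syn addition of a sulfenic acid to an alkyne over five centres, giving the vinyl sulfoxide.

In both members the left-hand side holds the same alkyne, acetylene, with C4 and C5 joined by a triple bond, and a sulfenic acid whose chain runs from an aryl ring through S1 and O3 to H3. In both members the right-hand side is a single molecule, a vinyl sulfoxide: S1 carries the aryl ring, C4 and O3, and C5 is the terminal carbon of the vinyl group, with the former H3 on it. Two bonds are new on the right-hand side: C4-S1 and C5-H3. The O3-H3 bond is gone. C5-C4 is drawn as a double bond on the right-hand side, and the sulfur-oxygen bond, single on the left-hand side, is drawn double there. The one group that is changed is the aryl ring on S1. In the 3-pyridyl member it is a pyridine ring, with one ring carbon between the ring nitrogen and the carbon bonded to S1. In the 2-fluorophenyl member it is a benzene ring whose fluorine stands on the ring carbon next to the carbon bonded to S1. On each side of each reaction this ring sits directly on S1, an atom whose bonds change; the nitrogen and the fluorine lie further off.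

One definition serves both members: right-hand side less left-hand side, taken between the separate, relaxed molecules of the two sides; which member has the lower, that is the more negative, reaction energy is said only for differences above 1.0 kcal/mol; the reaction energies compared are electronic ones, for the gas phase; structures are not part of the comparison: reactants and products are those optimised at B3LYP-D3(BJ)/def2-SVP for both levels. The reaction energies at B3LYP-D3(BJ)/def2-SVP are -25.9 kcal/mol (the 3-pyridyl member) and -27.0 kcal/mol (the 2-fluorophenyl member); the 2-fluorophenyl member's reaction energy is the lower of the two, by 1.1 kcal/mol. At ωB97M-V/def2-TZVP, -30.6 kcal/mol is computed as the reaction energy of the 3-pyridyl member, -31.0 kcal/mol as that of the 2-fluorophenyl member; with a difference of 0.4 kcal/mol no lower member is named. On paper, the 2-fluorophenyl member's reaction forwards and the 3-pyridyl member's backwards add up to an exchange, whose energy is the 2-fluorophenyl member's reaction energy less the 3-pyridyl member's. As the level changes, the 3-pyridyl member's reaction energy shifts by -4.7 kcal/mol, the 2-fluorophenyl member's by -4.0 kcal/mol; the difference reads -1.1 kcal/mol at B3LYP-D3(BJ)/def2-SVP and -0.4 kcal/mol at ωB97M-V/def2-TZVP and so changes by 0.7 kcal/mol. From 200 reactions of this class 279 pairs were formed and counted: one reaction energy shifts by 4.4 kcal/mol and a pair's difference by 0.6 kcal/mol (median sizes); in eight pairs out of ten the difference changes by 1.4 kcal/mol at most; of 191 pairs with a lower member at B3LYP-D3(BJ)/def2-SVP, that member is still the lower at ωB97M-V/def2-TZVP in 159, the other one in none, and the call is too close in 32; the pairs counted for the class include this pair. Looking ahead to the next pair of this class, estimate the difference at ωB97M-V/def2-TZVP by the one at B3LYP-D3(BJ)/def2-SVP; eight times out of ten the two lie within 1.4 kcal/mol; the ranking is kept in 159 of 191 ranked pairs; one reaction energy alone shifts by 4.4 kcal/mol in the median, at least double the 0.6 kcal/mol of a difference; agreement between the two settings is counted; the accuracy of either level is a separate matter. For this pair the rule is off by 0.7 kcal/mol, a miss within the 1.4 kcal/mol that covers eight pairs in ten; and a ranking is possible at B3LYP-D3(BJ)/def2-SVP (the 2-fluorophenyl member lower) but not at ωB97M-V/def2-TZVP.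

How often such an estimate holds was counted on some computed cases of the class; for further cases it may hold less often.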